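`C1C[C@H:8]([O:1][CH:3]=[CH2:4])[CH:5]=[CH:6]C1`

A: Two bonds carry the step. C4-C6 forms, and O1-C8 breaks. The starting compound is `[CH2:4]=[CH:3][O:1][C@@H:8]1[CH:5]=[CH:6]CCC1`, a cyclohexene ring that bears a vinyloxy group on C8, next to the ring double bond C5-C6.

B: And the rest of the chain?

A: C3-O1 rises to a double bond and C8-C5 rises to a double bond. C4-C3 drops to a single bond, and C5-C6 drops to a single bond. With labels the whole change is `C1C[C@H:8]([O:1][CH:3]=[CH2:4])[CH:5]=[CH:6]C1>>C1C[CH:8]=[CH:5][C@H:6]([CH2:4][CH:3]=[O:1])C1`. The product `[O:1]=[CH:3][CH2:4][C@H:6]1[CH:5]=[CH:8]CCC1` carries an aldehyde side chain on C6.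

B: Count the reacting atoms for me.

A: O1, C3, C4, C6, C5, C8. At the saddle point they form a ring of six atoms, and its shape is a boat.

B: Where do the structures come from?

A: The saddle point and the minima on both sides were optimised at B3LYP-D3(BJ)/def2-SVP in the gas phase. Every other level is a single point on those structures.

B: Then what is open is this. How high is the barrier at the level of the geometries? What do the other two levels make of it? And which way does each one move the number?

A: The convention comes before any energy: what follows is electronic energy at B3LYP-D3(BJ)/def2-SVP in the gas phase wherever nothing else is named, with each barrier counted from the reactant at its lowest located minimum.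

B: Go on, the barriers, one level after another.

A: The calculation gives this much: keeping the structures of the saddle point and of the minima on both sides as B3LYP-D3(BJ)/def2-SVP gave them, the barrier in electronic energy above the reactant at its lowest located minimum in the gas phase is 30.8 kcal/mol at B3LYP-D3(BJ)/def2-SVP, 34.1 kcal/mol at PBE0-D3(BJ)/def2-TZVP and 39.4 kcal/mol at ωB97M-V/def2-SVP.

B: And the reaction energies?

A: For the level of the geometries the calculation gives a reaction energy in electronic energy between the separate, relaxed molecules of the two sides at B3LYP-D3(BJ)/def2-SVP in the gas phase that comes to -14.6 kcal/mol. The next level gives a reaction energy in electronic energy between the separate, relaxed molecules of the two sides at PBE0-D3(BJ)/def2-TZVP//B3LYP-D3(BJ)/def2-SVP in the gas phase that comes to -15.6 kcal/mol. The third gives a reaction energy in electronic energy between the separate, relaxed molecules of the two sides at ωB97M-V/def2-SVP//B3LYP-D3(BJ)/def2-SVP in the gas phase that comes to -15.4 kcal/mol.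

B: Now the shifts of the barrier, in the same order of levels.

A: By the calculation, set against B3LYP-D3(BJ)/def2-SVP, PBE0-D3(BJ)/def2-TZVP//B3LYP-D3(BJ)/def2-SVP raises the barrier, counted from the reactant at its lowest located minimum, by 3.4 kcal/mol, both in electronic energy in the gas phase.

B: And the third level?

A: There, set against B3LYP-D3(BJ)/def2-SVP, ωB97M-V/def2-SVP//B3LYP-D3(BJ)/def2-SVP raises the barrier, counted from the reactant at its lowest located minimum, by 8.7 kcal/mol, both in electronic energy in the gas phase.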